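Which bonds have to be made and broken in `COc1ccc(/[CH:6]=[N+:4](/C)[O-:8])cc1.FC(F)(F)[C:2]#[CH:1]>>COc1ccc([C@H:6]2[N:4](C)[O:8][C:2](C(F)(F)F)=[CH:1]2)cc1`, and how high is the barrier of this step?

The step drawn here, read from left to right, is a 1,3-dipolar cycloaddition of a nitrone to an alkyne.

Two bonds have to be made, C6-C1 and O8-C2, and no bond drawn in the reactants is broken outright. C6-N4 drops to a single bond, and C1-C2 drops to a double bond. N4 and O8 are joined by a single bond in both drawings.

The nitrone holds its reacting atoms in a row: C6, N4, O8. C6 bears one hydrogen and a para-methoxyphenyl group, whose methoxy group stands opposite the point of attachment on the benzene ring. N4 bears a methyl group, carries the formal positive charge and is double-bonded to C6. O8 is bonded to N4 alone and carries the formal negative charge.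

The alkyne is a small molecule of three carbons. C1 is its terminal carbon and bears one hydrogen, and C2 bears the trifluoromethyl group. The ends pair up as drawn: C6 of the nitrone meets C1, the carbon with the hydrogen, and O8 meets C2, the carbon with the trifluoromethyl group. The para-methoxyphenyl, methyl and trifluoromethyl groups stand on the same atoms on both sides of the arrow.

The product is one molecule with a new five-membered ring, closed through C6-C1 and O8-C2, and it has no formal charges. C6 is now a stereocentre, drawn in one configuration, bearing hydrogen, the para-methoxyphenyl group, N4 and C1, and C2 bears O8 and the trifluoromethyl group.

B3LYP-D3(BJ)/def2-SVP for energies, geometries and harmonic frequencies alike, ideal gases at 298.15 K and 1 atm each; in this class two molecules meet at the saddle point, and barriers count from the separated molecules.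

A Gibbs free energy of activation adds to the electronic barrier the changes in zero-point energy, thermal enthalpy and, times minus the temperature, entropy.

This reaction's barrier: 6.6 kcal/mol in electronic energy, 19.5 kcal/mol in free energy; the correction is +12.9 kcal/mol.

By itself the entropy term is +12.5 kcal/mol: two molecules that moved freely are one unit at the saddle point, and that motion is now vibration.

201 reactions counted for the class: a median correction of +13.1 kcal/mol, four in five between +12.0 kcal/mol and +14.2 kcal/mol; here it lies inside that range.

Adding 13.1 kcal/mol to the electronic barrier of each of these reactions gave the one in free energy to within 1.1 kcal/mol in at least four cases in five: the margin to keep.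

6.6 kcal/mol plus 13.1 kcal/mol makes 19.7 kcal/mol; computed: 19.5 kcal/mol; the gap, 0.2 kcal/mol, lies inside the margin.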